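`CC(C)(C)[C@H:9]([CH3:5])[N+:8](C)(C)[O-:1]`

Three bonds have to change here, H5-O1, H5-C5 and C9-N8, and you can read each of them from this drawing: `CC(C)(C)[C@H:9]([CH3:5])[N+:8](C)(C)[O-:1]>>CC(C)(C)[CH:9]=[CH2:5].C[N:8](C)[OH:1]`. As drawn, from left to right, this step is a Cope elimination. What stands on the left? One molecule, the amine oxide `CC(C)(C)[C@H:9]([CH3:5])[N+:8](C)(C)[O-:1]`, in which N8 bears a formal positive charge and O1, bonded to N8, bears a formal negative charge. What stands on the right? Two molecules: the alkene `CC(C)(C)[CH:9]=[CH2:5]` and the hydroxylamine `C[N:8](C)[OH:1]`. Which bond is new on the product side? H5-O1 forms, and H5 ends up on the oxygen that carried the negative charge. Which bonds are gone? H5-C5 breaks, which takes H5 from C5, and C9-N8 breaks, which leaves N8 in the hydroxylamine and C9 in the alkene. Both formal charges are absent from the right-hand side as drawn. And what happens between the two carbons? C5-C9 rises to a double bond. What sits at those carbons? C5 starts as a methyl carbon and ends as a methylene end. C9 carries a tert-butyl group and one hydrogen, and it is a stereocentre in the amine oxide and none in the alkene.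

Throughout this class one molecule becomes two; both reaction energies are differences between the separate, relaxed molecules of the two sides, product side less reactant side; the geometries, the harmonic frequencies and the energies all come from one level, B3LYP-D3(BJ)/def2-SVP in the gas phase; free energies are for ideal gases at 298.15 K, each species at 1 atm. This step's reaction energy: 1.2 kcal/mol in electronic energy, -17.0 kcal/mol in free energy; the correction is -18.2 kcal/mol. One molecule ends as two, so vibration has turned into free motion: the entropy term alone comes to -15.3 kcal/mol; the remaining -2.9 kcal/mol of the correction comes from zero-point energy and thermal enthalpy. Over 8,144 computed steps of every class in which one molecule becomes two (up to 24 non-hydrogen atoms), around a median of -15.1 kcal/mol, four in five of the corrections lie from -17.1 kcal/mol to -13.3 kcal/mol; without a class to go by, the estimate is the electronic reaction energy less 15.1 kcal/mol, give or take 2.0 kcal/mol. The margin is too narrow for some kinds of splitting, though, which take off about 18 kcal/mol. In this class by itself 66 steps are counted: a median correction of -17.1 kcal/mol, with four in five from -18.4 kcal/mol to -16.2 kcal/mol; this step lies inside that range. With the class known, take 17.1 kcal/mol off a further step's electronic reaction energy to get the one in free energy, with a margin of 1.3 kcal/mol, as far as that range reaches from the median; what the margin covers is the correction's spread, not the error of a reaction energy. Here the rule by the count of molecules yields -13.9 kcal/mol and the calculation -17.0 kcal/mol: a gap of 3.1 kcal/mol, outside that rule's margin of 2.0 kcal/mol. Worked with the class's median, 1.2 kcal/mol less 17.1 kcal/mol comes to -15.9 kcal/mol, 1.1 kcal/mol from the computed -17.0 kcal/mol, inside the class's margin of 1.3 kcal/mol; here the class's rule comes nearer.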